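Two bonds have to change in `C[C:8](C)=[CH:2][CH2:6][O:1][S@:3](=O)c1ccccc1>>C[C:8](C)([CH:2]=[CH2:6])[S@@:3](=O)(c1ccccc1)=[O:1]`: C8-S3 forms and C6-O1 breaks. As drawn, from left to right, this step is a [2,3] rearrangement of an allyl sulfinate to an allyl sulfone. Let us read the board slowly. On the left, O1 links C6 to S3, and S3 also carries the phenyl ring and a second oxygen. C8 bears two methyl groups and is joined to C2 by the double bond. On the right, S3 is bonded directly to C8, and C8 has four single bonds: to its two methyl groups, to C2 and to S3. C2-C6 rises to a double bond, C8-C2 drops to a single bond, and O1-S3 rises to a double bond. In the transition state the reacting atoms form a ring of five atoms: C8, C2, C6, O1 and S3.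

So we ask: how high is this saddle point, and does its height stay put when we change what we mean by energy, or the method behind the number?

One convention comes before any number: barriers are counted from the reactant at its lowest located minimum; unless something else is named they are given in electronic energy, in the gas phase, at ωB97M-V/def2-TZVP//B3LYP-D3(BJ)/def2-SVP. On that footing the calculation gives a barrier in electronic energy above the reactant at its lowest located minimum at ωB97M-V/def2-TZVP//B3LYP-D3(BJ)/def2-SVP in the gas phase that comes to 31.9 kcal/mol.

Now we walk through the kinds of energy, one term at a time. Zero-point energy is the vibrational energy that a molecule keeps even in its lowest vibrational state. With that term included, we reach a barrier in electronic energy with zero-point energy above the reactant at its lowest located minimum at ωB97M-V/def2-TZVP//B3LYP-D3(BJ)/def2-SVP in the gas phase that comes to 30.5 kcal/mol. Next on our list stands a barrier in enthalpy above the reactant at its lowest located minimum at ωB97M-V/def2-TZVP//B3LYP-D3(BJ)/def2-SVP in the gas phase that comes to 30.2 kcal/mol. Then we write down a barrier in free energy (harmonic, 1 atm) above the reactant at its lowest located minimum at ωB97M-V/def2-TZVP//B3LYP-D3(BJ)/def2-SVP in the gas phase that comes to 31.6 kcal/mol. Beside it goes a barrier in free energy (low modes after Grimme, 1 atm) above the reactant at its lowest located minimum at ωB97M-V/def2-TZVP//B3LYP-D3(BJ)/def2-SVP in the gas phase that comes to 31.1 kcal/mol. Changing the standard state, we write a barrier in free energy (harmonic, 1 M) above the reactant at its lowest located minimum at ωB97M-V/def2-TZVP//B3LYP-D3(BJ)/def2-SVP in the gas phase that comes to 31.6 kcal/mol. The last entry of this row is a barrier in free energy (low modes after Grimme, 1 M) above the reactant at its lowest located minimum at ωB97M-V/def2-TZVP//B3LYP-D3(BJ)/def2-SVP in the gas phase that comes to 31.1 kcal/mol.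

Now the geometries stay as they are and the method changes. The barrier in electronic energy above the reactant at its lowest located minimum in the gas phase, always with the saddle point and the minima on both sides as optimised at B3LYP-D3(BJ)/def2-SVP, comes to 30.6 kcal/mol at B3LYP-D3(BJ)/def2-SVP, 24.5 kcal/mol at B3LYP-D3(BJ)/def2-TZVP, 38.0 kcal/mol at M06-2X/6-31G(d), 26.7 kcal/mol at PBE0-D3(BJ)/def2-TZVP and 31.9 kcal/mol at ωB97M-V/def2-TZVP. We take the changes in turn, each from the method that gave the geometries. On the board, in electronic energy in the gas phase, the change from B3LYP-D3(BJ)/def2-SVP to B3LYP-D3(BJ)/def2-TZVP//B3LYP-D3(BJ)/def2-SVP lowers the barrier, counted from the reactant at its lowest located minimum, by 6.1 kcal/mol. Beside that, in electronic energy in the gas phase, the change from B3LYP-D3(BJ)/def2-SVP to PBE0-D3(BJ)/def2-TZVP//B3LYP-D3(BJ)/def2-SVP lowers the barrier, counted from the reactant at its lowest located minimum, by 3.9 kcal/mol. And in electronic energy in the gas phase, the change from B3LYP-D3(BJ)/def2-SVP to M06-2X/6-31G(d)//B3LYP-D3(BJ)/def2-SVP raises the barrier, counted from the reactant at its lowest located minimum, by 7.4 kcal/mol.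

Where does the step lead? The step carries a reaction energy of 1.4 kcal/mol in electronic energy between the minima at the two ends of the path at B3LYP-D3(BJ)/def2-SVP in the gas phase. It also carries a reaction energy of -11.5 kcal/mol in electronic energy between the minima at the two ends of the path at ωB97M-V/def2-TZVP//B3LYP-D3(BJ)/def2-SVP in the gas phase.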